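How do I read this step, `C=C[C:8]#[N+:2][O-:1].O=C1C=CC(=O)[CH:3]=[C:9]1Br>>C=C[C:8]1=[N:2][O:1][C@@:9]2(Br)C(=O)C=CC(=O)[C@@H:3]12`, which bonds change in it, and where on its path does the saddle point lie?

Two bonds have to be made, C8-C3 and O1-C9, and no bond has to be broken outright. C8-N2 drops to a double bond, and C3-C9 drops to a single bond. The step drawn here, read from left to right, is a 1,3-dipolar cycloaddition of a nitrile oxide to an alkene.

Let us take the molecules one at a time. The nitrile oxide is `C=C[C:8]#[N+:2][O-:1]`. Its reacting atoms are C8, N2 and O1, joined in a row. C8 is triple-bonded to N2, N2 carries the formal positive charge and O1 carries the formal negative charge. C8 has one further substituent, a vinyl group, joined to it by a single bond. The carbon end of the dipole therefore bears a carbon-carbon double bond right next to the reacting atom.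

The alkene is `O=C1C=CC(=O)[CH:3]=[C:9]1Br`, a benzoquinone with a bromine atom on one ring carbon. Its six-membered ring holds two carbonyl groups and two carbon-carbon double bonds, and the double bond that reacts is C3-C9. C9 bears the bromine atom and is bonded to one carbonyl carbon. C3 bears a hydrogen atom and is bonded to the other carbonyl carbon. Each end of this double bond thus stands next to a carbonyl group.

Now pair the ends as the labels do: C8 joins the hydrogen-bearing C3, and O1 joins the bromine-bearing C9. The product is `C=C[C:8]1=[N:2][O:1][C@@:9]2(Br)C(=O)C=CC(=O)[C@@H:3]12`. In it, C8 is double-bonded to N2, singly bonded to C3, and still carries the vinyl group. N2-O1 is drawn as a single bond on both sides of the reaction. C9 now holds the bromine atom, O1, C3 and a carbonyl carbon, while C3 holds its hydrogen atom, C8, C9 and the other carbonyl carbon. Both carbonyl groups and the second ring double bond stand unchanged. At the saddle point the reacting atoms form a ring of five atoms.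

A bond's progress is the share made of its change in Wiberg bond order from end to end of the path; the energies, electronic, in the gas phase, at B3LYP-D3(BJ)/def2-SVP, count from the complex of the two partners. The step has a barrier of 14.7 kcal/mol and a reaction energy of -24.3 kcal/mol. The saddle point has C8-C3 at 2.09 Å (bond order 0.35) and O1-C9 at 2.33 Å (bond order 0.21). There the two forming bonds have come 28% of their way on the mean; in its class, 1,461 steps computed alike, the median is 26% and eight of ten lie between 21% and 31%: this step lies inside that span. Of these steps the half with a reaction energy of -34.6 kcal/mol or under has its saddle points at a median of 24%, the other half at 29%: in this class the bonds have come less far at the saddle points of the more downhill steps; this step is of the less downhill half. Beside two other classes computed alike, from the most downhill on, each with its median reaction energy and the median of how far the bonds have come at its saddle points: this step's own class, 1,461 steps: -34.6 kcal/mol, 26%; 657 steps of the kind a 1,3-dipolar cycloaddition of a diazo compound to an alkene: -23.3 kcal/mol, 34%; 49 steps of the kind a loss of carbon monoxide from a pyrrole-2,3-dione to an imidoylketene: +39.7 kcal/mol, 75%. A next step of this step's class has 5 points to allow for around the class's median: eight of ten or more of its steps keep within that; less far the more downhill that next step is. On the same geometries the more reliable ωB97M-V/def2-TZVP gives this step a reaction energy of -34.6 kcal/mol. At ωB97M-V/def2-TZVP the median reaction energy for this step's class would be about -45 kcal/mol in place of -34.6 kcal/mol. At ωB97M-V/def2-TZVP the median reaction energy for the 1,3-dipolar cycloaddition of a diazo compound to an alkene would be about -31 kcal/mol in place of -23.3 kcal/mol. At ωB97M-V/def2-TZVP the median reaction energy for the loss of carbon monoxide from a pyrrole-2,3-dione to an imidoylketene would be about +31 kcal/mol in place of +39.7 kcal/mol.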